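`C1CC12[CH:8]=[CH:6][CH:5]=[CH:7]2.C[C:1](c1ccco1)=[S:3]>>C[C@:1]1(c2ccco2)[C@@H:8]2C3(CC3)[C@@H:7]([CH:5]=[CH:6]2)[S:3]1`

`C1CC12[CH:8]=[CH:6][CH:5]=[CH:7]2.C[C:1](c1ccccc1)=[S:3]>>C[C@@:1]1(c2ccccc2)[C@H:8]2C3(CC3)[C@H:7]([CH:5]=[CH:6]2)[S:3]1`

As drawn, from left to right, either reaction is a hetero-Diels-Alder reaction of a diene with a thiocarbonyl compound.

In the 2-furyl member and the phenyl member alike, the diene is a cyclopentadiene with a spiro-fused cyclopropane. Its double bonds lie between C8 and C6 and between C5 and C7, and a single bond joins C6 to C5. The fifth atom of the ring, bonded to C8 and C7, is the spiro carbon shared with the cyclopropane ring. The second molecule in each member is a thiocarbonyl compound: C1 has a double bond to S3 and also carries a methyl group and one ring substituent.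

Two bonds form in each member: C8-C1 joins one end of the diene to the thiocarbonyl carbon, and C7-S3 joins the other end to sulfur. No bond breaks as drawn. C1-S3 drops to a single bond, C8-C6 and C5-C7 each drop to a single bond, and C6-C5 rises to a double bond.

The one group that is changed is the ring substituent on C1. In the 2-furyl member it is a five-membered ring with one oxygen, attached through the carbon next to that oxygen; in the phenyl member it is a six-membered carbon ring. It sits directly on a reacting atom, one end of the new bond C8-C1.

Each product is bicyclic: a six-membered ring of C1, S3, C7, C5, C6 and C8 is bridged between C7 and C8 by the spiro carbon, and the cyclopropane ring remains.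

No lower barrier is named where the two lie within 1.0 kcal/mol; every barrier below is computed at B3LYP-D3(BJ)/def2-SVP in the gas phase; one set of geometries, from B3LYP-D3(BJ)/def2-SVP, serves both kinds of energy, and the harmonic frequencies come from there too; the zero of both barriers is the separated molecules; a free energy here means 298.15 K and an ideal gas at 1 atm for every molecule; at the saddle point the two molecules move as one: of two molecules' translation and rotation only one molecule's is left, and the free energy counts that loss where the electronic energy does not.

In electronic energy one finds a barrier of 6.8 kcal/mol for the 2-furyl member and of 5.7 kcal/mol for the phenyl member: the two lie 1.1 kcal/mol apart, and the phenyl member has the lower barrier.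

The 2-furyl member comes to a barrier of 21.2 kcal/mol in free energy, the phenyl member to one of 20.5 kcal/mol; the gap, 0.7 kcal/mol, is too close to call.

From electronic energy to free energy the 2-furyl member's barrier moves by +14.4 kcal/mol and the phenyl member's by +14.8 kcal/mol; the gap between the two, counted as the phenyl member's barrier less the 2-furyl member's, changes from -1.1 kcal/mol to -0.7 kcal/mol, by 0.4 kcal/mol.

With 80 pairs of 107 reactions of this class counted, the median size of a barrier's move is 14.8 kcal/mol, that of a gap's move 0.2 kcal/mol; 0.6 kcal/mol or less is the move of eight gaps in ten; the order that is called in electronic energy, in 57 pairs, stands in free energy in 54, is turned round in none and is too close to call in 3; this pair is among those counted.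

Where a further pair of the class comes in, what the gap is in electronic energy serves as the estimate in free energy, and eight of ten stay within 0.6 kcal/mol of that; a barrier by itself moves by 14.8 kcal/mol in the median, at least twice as far as a gap (0.2 kcal/mol); what is counted is what the change of the kind of energy does to a pair's gap, not the error of the harmonic treatment.

Worked on this pair: a move of 0.4 kcal/mol, within the allowance of 0.6 kcal/mol; the order of the two is called in electronic energy and too close to call in free energy.

How often such an estimate holds was counted on some computed cases of the class; for further cases it may hold less often.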